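`C=CC[N+:3](=[CH2:5])[O-:6].C/[CH:4]=[CH:9]/C=O`

Five atoms carry the whole change at the saddle point: C5, N3 and O6 of `C=CC[N+:3](=[CH2:5])[O-:6]`, and C4 and C9 of `C/[CH:4]=[CH:9]/C=O`. In the first molecule N3 bears the formal positive charge, holds the allyl group and is drawn with a double bond to the methylene carbon C5, while O6 bears the formal negative charge. In the second molecule C4 carries the methyl group and C9 carries the aldehyde group. The methylene carbon meets the aldehyde-bearing carbon, where C5-C9 forms. The oxygen meets the methyl-bearing carbon, where O6-C4 forms. Two bonds form and none breaks. C5-N3 drops to a single bond, and C9-C4 drops to a single bond. The product `C=CC[N:3]1[CH2:5][C@H:9](C=O)[C@@H:4](C)[O:6]1` is a saturated heterocycle in which neither N3 nor O6 keeps a formal charge. The allyl double bond and the aldehyde group appear unchanged on both sides of the equation. The located approach is exo, with the enal in its s-trans form.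

The saddle point and the minima on both sides were optimised at B3LYP-D3(BJ)/def2-SVP in the gas phase; every other level is a single point on those geometries. How high is the barrier at the geometry's own level, what does each of the other three levels give for it, and by how much does each differ from the first? A convention comes before the energies: unless something else is named, an energy here is an electronic energy at B3LYP-D3(BJ)/def2-SVP in the gas phase, and a barrier is counted from the separated molecules. For this cycloaddition, on the geometries optimised at B3LYP-D3(BJ)/def2-SVP, the saddle point's and those of the minima on both sides, the barrier in electronic energy above the separated molecules in the gas phase comes to 4.7 kcal/mol at B3LYP-D3(BJ)/def2-SVP, 4.0 kcal/mol at B3LYP-D3(BJ)/6-31G(d), 4.9 kcal/mol at M06-2X/6-31G(d) and 9.6 kcal/mol at M06-2X/def2-TZVP.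

The reaction energies are taken in the same order of levels. The geometry's own level yields a -27.8 kcal/mol reaction energy in electronic energy between the separate, relaxed molecules of the two sides at B3LYP-D3(BJ)/def2-SVP in the gas phase. The second level returns a -28.8 kcal/mol reaction energy in electronic energy between the separate, relaxed molecules of the two sides at B3LYP-D3(BJ)/6-31G(d)//B3LYP-D3(BJ)/def2-SVP in the gas phase. The third level has a -38.1 kcal/mol reaction energy in electronic energy between the separate, relaxed molecules of the two sides at M06-2X/6-31G(d)//B3LYP-D3(BJ)/def2-SVP in the gas phase. From the fourth level comes a -30.6 kcal/mol reaction energy in electronic energy between the separate, relaxed molecules of the two sides at M06-2X/def2-TZVP//B3LYP-D3(BJ)/def2-SVP in the gas phase.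

The shifts of the barrier against the geometry's own level remain. In electronic energy in the gas phase, the change from B3LYP-D3(BJ)/def2-SVP to B3LYP-D3(BJ)/6-31G(d)//B3LYP-D3(BJ)/def2-SVP moves the barrier, counted from the separated molecules, by 0.7 kcal/mol, which counts as about the same. In electronic energy in the gas phase, the change from B3LYP-D3(BJ)/def2-SVP to M06-2X/6-31G(d)//B3LYP-D3(BJ)/def2-SVP moves the barrier, counted from the separated molecules, by 0.2 kcal/mol, which counts as about the same. In electronic energy in the gas phase, the change from B3LYP-D3(BJ)/def2-SVP to M06-2X/def2-TZVP//B3LYP-D3(BJ)/def2-SVP raises the barrier, counted from the separated molecules, by 4.9 kcal/mol.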